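`C=[C:3]1C(=O)C[C:8]12[NH:2][CH2:7]2>>C=[C:3]1C(=O)C[C-:8]=[NH+:2][CH2:7]1`

Which bond has come furthest at the transition state: the carbon-carbon bond of the aziridine, the bond from the spiro carbon to the ring carbon that bears the exocyclic methylene group, or the new bond between that ring carbon and the aziridine methylene?

As drawn, a cyclobutanone with an exocyclic methylene group shares one carbon with an aziridine, and the product is a six-membered ring with a formally negative carbon beside a formally positive nitrogen. C7-C3 forms; C8-C7 and C8-C3 break.

Reactant end of the path, transition state, product end: in that order, the Wiberg orders (IAO basis, at B3LYP-D3(BJ)/def2-SVP) of the bonds that change: C7-C3 0.01, 0.62, 1.01; C8-C7 0.96, 0.38, 0.06; C8-C3 1.00, 0.56, 0.01; C8-N2 0.96, 1.03, 1.66. C8-C7 joins the spiro carbon to the methylene carbon of the aziridine, C8-C3 joins it to the alkene carbon of the cyclobutanone, and of the bonds that form or break, C8-C7, which breaks, has come furthest at the transition state, 64% of its change in bond order, and C8-C3, which breaks, least, 45%. A synchronicity of 1 would mean that the bonds that form or break (C7-C3, C8-C7 and C8-C3) have all gone through the same share of their change in bond order at the transition state; it is 0.89, and the bonds that only change their order are not counted in it. The transition state has a single imaginary frequency of 535i cm-1; of the stretching of the three forming and breaking bonds in that mode C8-C3 makes up the largest share, 51%.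

In e, and once more in the order reactant end of the path, transition state, product end, the labelled atoms bear these IAO charges, at B3LYP-D3(BJ)/def2-SVP: N2 -0.40, -0.38, -0.20; C8 0.09, -0.02, -0.17; C7 -0.16, -0.08, -0.17; C3 -0.07, -0.05, -0.05. C8 is the spiro carbon of the reactant, bonded to the aziridine nitrogen and to the methylene group next to the carbonyl group, and it is the carbon drawn with the formal negative charge in the product; among the labelled atoms C8 has become more negative by 0.11 e on the way to the transition state, more than any other. Added up over the changing bonds that end at one atom, the Wiberg orders at the reactant end of the path, at the transition state and at the product end come to: C8 (C8-C7, C8-C3 and C8-N2): 2.92, 1.97, 1.73, at the transition state neither lowest nor highest by as much as 0.10.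

For this migration of the aziridine methylene from the spiro carbon to the alkene carbon, the calculation gives a barrier in electronic energy above the minimum at the reactant end of the path at ωB97M-V/def2-TZVP//B3LYP-D3(BJ)/def2-SVP in the gas phase that comes to 72.2 kcal/mol.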